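I start at the reactant end of the path, where every bond still stands as drawn on the left of this scheme: `CC(=O)/[CH:7]=[N+:9](\C)[CH2-:2].CC(=O)O[CH:1]=[CH2:3]>>CC(=O)O[C@H:1]1[C@@H:7](C(C)=O)[N:9](C)[CH2:2][CH2:3]1`. The step drawn here, read from left to right, is a 1,3-dipolar cycloaddition of an azomethine ylide to an alkene.

Read the left side as you would read any scheme. In the ylide, C7 carries the non-reacting carbonyl group and a double bond to N9, N9 carries a methyl group and the formal positive charge, and the methylene end C2 carries the formal negative charge. In the alkene, C1 carries the acetoxy group and a double bond to the terminal carbon C3.

Now the right side. Two bonds form, C7-C1 and C2-C3, so a ring closes through N9. C1-C3 and C7-N9 drop to single bonds. The product is a five-membered ring with one nitrogen in it. The acetoxy group on C1 and the carbonyl group on C7 stay where they are, on neighbouring ring carbons, and the formal charges on N9 and C2 are gone. N9 keeps its methyl group. Both C1 and C7 are drawn as stereocentres in the product.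

That much anyone can read from the drawing. The energies stay open, and for those the calculation has to speak. For all that comes now, unless the sentence names something else, read every energy as electronic energy at B3LYP-D3(BJ)/def2-SVP in the gas phase and every barrier as measured from the complex of the two partners. By bond order is meant the Wiberg bond order in the IAO basis, by charge the IAO charge. The path runs in one stage.

Follow the two carbon pairs, C7 with C1 and C2 with C3, up the climb. 25% into the stretch of the path in which the bonds change, the electronic energy at B3LYP-D3(BJ)/def2-SVP in the gas phase stands at 6.4 kcal/mol above the complex of the two partners; C7-C1 is 2.65 Å long (bond order 0.13), C2-C3 is 2.39 Å long (0.20).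

Where does the transition state lie? 37% of the stretch of the path in which the bonds change lies before the transition state.

How high does the path stand there? The calculation puts the top at a barrier of 7.8 kcal/mol at B3LYP-D3(BJ)/def2-SVP in the gas phase, in electronic energy, above the complex of the two partners. Right beside it stands a barrier of 9.8 kcal/mol at ωB97M-V/def2-TZVP//B3LYP-D3(BJ)/def2-SVP in the gas phase, in electronic energy, above the complex of the two partners.

How far have the bond changes come at that transition state? Judged by how far the bond changes have come at the transition state, 30% on average (under 40% early, over 60% late), the transition state is early; the per cent of the stretch says where it lies on the way, which is another measure. The optimised structure there is endo, with the carbonyl group on C7 s-cis to the C7-N9 bond.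

Beyond the top, look at the same atoms again, C7 with C1 and C2 with C3. 76% into the stretch of the path in which the bonds change, the electronic energy at B3LYP-D3(BJ)/def2-SVP in the gas phase stands at 12.8 kcal/mol below the complex of the two partners; C7-C1 is 2.14 Å long (bond order 0.61), C2-C3 is 1.65 Å long (0.91). The path goes on beyond the point at 76% of that stretch: the energy there is still 24.8 kcal/mol above the minimum at the product end of the path. The step as drawn has a -37.6 kcal/mol reaction energy at B3LYP-D3(BJ)/def2-SVP in the gas phase, in electronic energy, between the minima at the two ends of the path. For steps of this kind the more reliable ωB97M-V/def2-TZVP puts the reaction energy about 9 kcal/mol lower than B3LYP-D3(BJ)/def2-SVP does, which would make it about -47 kcal/mol for this step.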